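`Cl[Si:4]Cl.C[SiH:5](C)C1CC1`

Read off the drawn structures, Si4 bears two chlorine atoms and nothing else, and Si5 bears two methyl groups, a cyclopropyl ring and H5. The step is drawn as `Cl[Si:4]Cl.C[SiH:5](C)C1CC1>>C[Si:5](C)(C1CC1)[SiH:4](Cl)Cl`. As drawn, from left to right, this step is an insertion of a silylene into the Si-H bond of a hydrosilane. Partner A is `Cl[Si:4]Cl`, which bears Si4, and partner B is `C[SiH:5](C)C1CC1`, which bears Si5 and H5. Two bonds form, Si4-Si5 and Si4-H5, and one breaks, Si5-H5. Hydrogen H5 is the one atom that changes its silicon partner. Si4 goes from two neighbours to four, while Si5 exchanges H5 for Si4 and keeps four neighbours. The ring of three carbon atoms stays intact as drawn, and the methyl groups and chlorine atoms stay attached.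

Several questions are open. How far apart are the reacting atoms at the transition state, and does H5 stand nearer to Si5 or to Si4 there? Has each bond come equally far? Which partner hands charge to the other? What does it cost to bend each partner into shape, and how high is the barrier?

The optimised saddle point, with a single imaginary frequency of 339i cm-1, has Si4-Si5 at 2.47 Å and Si4-H5 at 1.66 Å and Si5-H5 at 1.78 Å at the transition state. The ends of the path have Si5-H5 at 1.55 Å at the reactant end of the path, Si4-Si5 at 2.34 Å at the product end of the path and Si4-H5 at 1.49 Å. Around the hydrogen, Si5-H5 at the transition state, 1.78 Å, is longer than Si4-H5, 1.66 Å. By bond order is meant the Wiberg bond order in the IAO basis, by charge the IAO charge. In terms of bonding, the saddle point has a bond order of 0.54 for Si4-Si5 at the transition state, a bond order of 0.62 for Si4-H5 and a bond order of 0.30 for Si5-H5. Expressed as progress, Si4-Si5 stands at 54% of its change in bond order, Si4-H5 stands at 57% of its change in bond order and Si5-H5 stands at 54% of its change in bond order. For the two bonds to hydrogen, Si4-H5 and Si5-H5 are about equally far along at the transition state. Across the whole step, the three forming and breaking bonds have made 55% of their change in bond order on average at the transition state, and this is a central transition state. The path has a single stage.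

Charge moves between the partners as well: partner B has given up 0.23 e of charge at the transition state, and partner A has taken up 0.23 e of charge at the transition state. Here the level is B3LYP-D3(BJ)/def2-SVP in the gas phase, energies are told in electronic energy and a barrier is measured from the complex of the two partners, save where something else is named. On the orbital side, the gap from the HOMO of partner A to the LUMO of partner B, 8.7 eV, is larger than the gap from the HOMO of partner B to the LUMO of partner A, 4.7 eV.

Now the cost of reaching this geometry. For the distortion, the electronic distortion energy of partner A at B3LYP-D3(BJ)/def2-SVP in the gas phase, 0.7 kcal/mol, is smaller than that of partner B, 30.1 kcal/mol. Set against this cost is an electronic interaction energy of -19.7 kcal/mol between the two distorted partners at the transition state at B3LYP-D3(BJ)/def2-SVP in the gas phase. The step as a whole has a barrier of 23.3 kcal/mol at B3LYP-D3(BJ)/def2-SVP in the gas phase, in electronic energy, above the complex of the two partners. The step closes with a reaction energy of -25.2 kcal/mol at B3LYP-D3(BJ)/def2-SVP in the gas phase, in electronic energy, between the minima at the two ends of the path.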